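Student: When somebody quotes "the barrier" of this rearrangement, which number do they mean?

Tutor: Let us start from the molecule as drawn, `COC[C@:8](C)([CH2:1][CH:9]=[CH2:3])[CH:5]=[CH2:4]`. C8 carries four carbon groups: a methyl group, a methoxymethyl group, a vinyl group made of C5 and C4, and an allyl group that runs from C1 through C9 to C3. To reach `COC/[C:8](C)=[CH:5]\[CH2:4][CH2:3][CH:9]=[CH2:1]`, C3-C4 forms and C1-C8 breaks. C9-C1 rises to a double bond and C8-C5 rises to a double bond, while C3-C9 drops to a single bond and C5-C4 drops to a single bond. At the transition state the reacting atoms form a ring of six atoms, shaped as a chair.

From the structures alone, a forecaster expected the four groups on C8 to weaken the bond that has to go. The forecaster reasoned that the substituents on C8 would stabilise the allyl-like character developing there. It reasoned that one of the two groups on C8 should take a pseudoaxial place in the chair, at some cost. The climb was expected to lie under that of an unsubstituted diene. For the reaction energy, the forecaster argued that trading a monosubstituted alkene for a trisubstituted one should favour the product, and that flattening C8 should add to this.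

Before any energy, the convention: unless something else is named, an energy here is an electronic energy at ωB97M-V/def2-TZVP on geometries from B3LYP-D3(BJ)/def2-SVP in the gas phase, and a barrier is counted from the reactant at its lowest located minimum. For the saddle point the calculation finds a barrier of 38.1 kcal/mol in electronic energy above the reactant at its lowest located minimum at ωB97M-V/def2-TZVP//B3LYP-D3(BJ)/def2-SVP in the gas phase. On the height of the climb, the blind forecast of 30.0 kcal/mol for the barrier in electronic energy above the reactant at its lowest located minimum at ωB97M-V/def2-TZVP//B3LYP-D3(BJ)/def2-SVP in the gas phase came out 8.1 kcal/mol too low. The two sides of the step are separated by a reaction energy of -0.7 kcal/mol in electronic energy between the separate, relaxed molecules of the two sides at ωB97M-V/def2-TZVP//B3LYP-D3(BJ)/def2-SVP in the gas phase. The blind forecast of -8.0 kcal/mol for the reaction energy in electronic energy between the separate, relaxed molecules of the two sides at ωB97M-V/def2-TZVP//B3LYP-D3(BJ)/def2-SVP in the gas phase came out 7.3 kcal/mol too low.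

Now the same saddle point in other kinds of energy. Zero-point energy is the vibrational energy that a molecule keeps even in its lowest vibrational state. Adding it yields a barrier of 37.3 kcal/mol in electronic energy with zero-point energy above the reactant at its lowest located minimum at ωB97M-V/def2-TZVP//B3LYP-D3(BJ)/def2-SVP in the gas phase. For the next kind, going from electronic energy to enthalpy at B3LYP-D3(BJ)/def2-SVP in the gas phase lowers the barrier, counted from the reactant at its lowest located minimum, by 1.4 kcal/mol. Next comes a barrier of 38.5 kcal/mol in free energy (harmonic, 1 atm) above the reactant at its lowest located minimum at ωB97M-V/def2-TZVP//B3LYP-D3(BJ)/def2-SVP in the gas phase. Treating the low modes differently leaves a barrier of 38.1 kcal/mol in free energy (low modes after Grimme, 1 atm) above the reactant at its lowest located minimum at ωB97M-V/def2-TZVP//B3LYP-D3(BJ)/def2-SVP in the gas phase. With the other standard state the harmonic value stands as a barrier of 38.5 kcal/mol in free energy (harmonic, 1 M) above the reactant at its lowest located minimum at ωB97M-V/def2-TZVP//B3LYP-D3(BJ)/def2-SVP in the gas phase.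

Finally, the starting point of the count. The path from the saddle point ends in a reactant minimum of its own, and counting from there gives a barrier of 37.2 kcal/mol in electronic energy above the minimum at the reactant end of the path at ωB97M-V/def2-TZVP//B3LYP-D3(BJ)/def2-SVP in the gas phase.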